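`C/[N:1]=[C:9](C(F)(F)F)/[CH:6]=[CH:4]\[O:2][Si:7](C)(C)C>>C[N:1](/[C:9](C(F)(F)F)=[CH:6]\[CH:4]=[O:2])[Si:7](C)(C)C`

`C/[N:1]=[C:9](C(F)F)/[CH:6]=[CH:4]\[O:2][Si:7](C)(C)C>>C[N:1](/[C:9](C(F)F)=[CH:6]\[CH:4]=[O:2])[Si:7](C)(C)C`

One class holds both reactions shown: taken from left to right as drawn, either one is a 1,5-shift of a silyl group from oxygen to nitrogen.

The trifluoromethyl member and the difluoromethyl member share one chain of atoms, N1, C9, C6, C4 and O2, and one trimethylsilyl group, with Si7 at its centre. On the left-hand side of each member stands an open-chain molecule in which Si7 is bonded to O2. From there the chain reads: O2 singly bonded to C4, C4 doubly bonded to C6, C6 singly bonded to C9, and C9 doubly bonded to N1, which also carries a methyl group. On the right-hand side stands an open-chain isomer with Si7 on N1. The right-hand side has the new N1-Si7 bond, and the O2-Si7 bond is gone. Within the chain, C9-C6 rises to a double bond, as does C4-O2; N1-C9 drops to a single bond, as does C6-C4. The one group that is changed stands on C9: a trifluoromethyl group in the trifluoromethyl member, a difluoromethyl group in the difluoromethyl member, the second having one hydrogen atom in place of a fluorine atom. On both sides of each member, this group sits on C9, an atom whose bonds to N1 and C6 change, and next to N1, the atom that bears Si7 on the right-hand side.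

One definition serves both members: right-hand side less left-hand side, taken between the reactant and the product, each at its lowest located minimum; only the medium changes; the reaction energies stay electronic and at B3LYP-D3(BJ)/def2-SVP; the four numbers rest on the structures optimised in the gas phase; which member has the lower, that is the more negative, reaction energy is said only for differences above 1.0 kcal/mol. Taken in the gas phase, the reaction energy is 0.3 kcal/mol in the trifluoromethyl member's case and 1.2 kcal/mol in the difluoromethyl member's; the two differ by 0.9 kcal/mol: too close to call. The reaction energies in a conductor-like polarizable continuum model of acetonitrile are -0.7 kcal/mol (the trifluoromethyl member) and 0.4 kcal/mol (the difluoromethyl member), so that the trifluoromethyl member lies 1.1 kcal/mol lower. Run the difluoromethyl member's reaction forwards and the trifluoromethyl member's backwards, on paper: the energy of that exchange is the difluoromethyl member's reaction energy less the trifluoromethyl member's. On going from the gas phase to the conductor-like model of acetonitrile the reaction energy of the trifluoromethyl member shifts by -1.0 kcal/mol, the one of the difluoromethyl member by -0.8 kcal/mol; the difference was +0.9 kcal/mol and becomes +1.1 kcal/mol: a change of 0.2 kcal/mol. For this class the count runs over 32 pairs, which draw on 35 reactions: signs aside, the median is 1.1 kcal/mol for a reaction energy's shift and 0.7 kcal/mol for a difference's change, and 1.5 kcal/mol bounds the change in eight pairs out of ten; for the 20 pairs that can be ranked in the gas phase, the ranking in the conductor-like model of acetonitrile is the same in 17, reversed in none and too close to call in 3; this pair was itself counted. If the pair is a new one of this class, take the difference as it stands in the gas phase and use that value in the conductor-like model of acetonitrile: eight pairs out of ten stay within 1.5 kcal/mol; the ranking is kept in 17 of 20 ranked pairs; the 0.7 kcal/mol of a difference compares with 1.1 kcal/mol for a reaction energy on its own: larger, though not double; the 1.5 kcal/mol reflects how the differences scatter, not how accurate the continuum model is. The rule, applied to this pair, misses by 0.2 kcal/mol, within the 1.5 kcal/mol allowed; no ranking can be given in the gas phase; in the conductor-like model of acetonitrile the trifluoromethyl member is the lower.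

How often such an estimate holds was counted on some computed cases of the class; for further cases it may hold less often.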